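`C[C:6]#[N+:8][O-:7].COB(OC)[C:2]#[CH:5]>>COB(OC)[c:2]1[c:6](C)[n:8][o:7][cH:5]1`

`FC(F)(F)[C:6]#[N+:8][O-:7].COB(OC)[C:2]#[CH:5]>>COB(OC)[c:2]1[c:6](C(F)(F)F)[n:8][o:7][cH:5]1`

Each of the two reactions drawn here, read from left to right, is a 1,3-dipolar cycloaddition of a nitrile oxide to an alkyne.

The methyl member and the trifluoromethyl member share the alkyne and the chain of carbon, nitrogen and oxygen in the nitrile oxide. The alkyne is a terminal one: C5 carries hydrogen, and C2 carries a boron atom with two methoxy groups on it. In the nitrile oxide, C6 is triple-bonded to N8, which has a formal positive charge, and N8 is bonded to O7, which has a formal negative charge. Two bonds form: C6-C2 joins the nitrile carbon to the boron-bearing alkyne carbon, and O7-C5 joins the oxygen to the hydrogen-bearing end of the alkyne. No bond breaks outright; C6-N8 and C2-C5, triple bonds as drawn in the reactants, stand as ring bonds in the products. The one change lies on C6: the methyl member has a methyl group there, the trifluoromethyl member a trifluoromethyl group. C6 is an atom of a forming bond, so the varied group sits directly on a reacting atom. Each product is a five-membered ring of C2, C6, N8, O7 and C5, with the boron group on C2, the varied group on C6 and hydrogen on C5.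

The energies in both media rest on the geometries optimised in the gas phase; which barrier is the lower is said only for gaps over 1.0 kcal/mol; the barriers are given in electronic energy, all of them at B3LYP-D3(BJ)/def2-SVP; the two barriers have the same kind of zero: the separated molecules. The methyl member's barrier stands at 8.3 kcal/mol and the trifluoromethyl member's at 5.3 kcal/mol in the gas phase; between the two lies a gap of 3.0 kcal/mol, the trifluoromethyl member being the lower. The methyl member comes to a barrier of 10.8 kcal/mol in a conductor-like polarizable continuum model of acetonitrile, the trifluoromethyl member to one of 7.4 kcal/mol; the gap is 3.4 kcal/mol, and the lower barrier is the trifluoromethyl member's. From the gas phase to the conductor-like model of acetonitrile the methyl member's barrier moves by +2.5 kcal/mol and the trifluoromethyl member's by +2.1 kcal/mol; the gap between the two, counted as the trifluoromethyl member's barrier less the methyl member's, changes from -3.0 kcal/mol to -3.4 kcal/mol, by 0.4 kcal/mol. With 182 pairs of 139 reactions of this class counted, the sizes of the moves have these medians: 2.0 kcal/mol for a barrier, 0.3 kcal/mol for a gap; for eight of ten gaps the move is 0.9 kcal/mol or less; where the gap is called in the gas phase, in 99 pairs, the order holds in the conductor-like model of acetonitrile in 86, turns in none and is too close to call in 13; this pair is among those counted. As for a further pair of this class, the gap in the gas phase carries over to the conductor-like model of acetonitrile as it is, within 0.9 kcal/mol in eight cases of ten; a single barrier is another matter: its median move, 2.0 kcal/mol, is at least twice the gap's, 0.3 kcal/mol; none of these numbers says how accurate the continuum model is. The gap of this pair moves by 0.4 kcal/mol, which lies within the 0.9 kcal/mol that covers eight cases of ten; the trifluoromethyl member has the lower barrier in the gas phase and in the conductor-like model of acetonitrile alike: the order holds.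

How often such an estimate holds was counted on some computed cases of the class; for further cases it may hold less often.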